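`[N-:5]=[N+:3]=[O:4].COC[CH:1]=[CH2:6]>>COC[C@H:1]1[N:5]=[N:3][O:4][CH2:6]1`

`[N-:5]=[N+:3]=[O:4].C1CC1[CH:1]=[CH2:6]>>C1CC1[C@@H:1]1[N:5]=[N:3][O:4][CH2:6]1`

Read from left to right, both reactions drawn here are of one class: each is a 1,3-dipolar cycloaddition of nitrous oxide to an alkene.

Both reactions start from the same nitrous oxide, a chain of N5, N3 and O4 with N3 in the middle, and from a terminal alkene whose double bond joins C1, the carbon that bears the substituent, to the methylene end C6. In both, two new bonds form, O4-C6 and N5-C1, and no bond is drawn as breaking. C6-C1 drops to a single bond, and O4-N3 drops to a single bond. The one thing changed is the group on C1, and C1 is itself an atom that gains a bond, the one to N5. The methoxymethyl member carries a methylene there with a methoxy group on it; the cyclopropyl member carries a three-membered carbon ring, joined through one of its ring carbons. Each product is a five-membered ring of C1, N5, N3, O4 and C6, with a double bond between N5 and N3 and that member's group on C1.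

Which barrier is the lower is said only for gaps over 1.0 kcal/mol; the energies in both media rest on the geometries optimised in the gas phase; the barriers are given in electronic energy, all of them at B3LYP-D3(BJ)/def2-SVP; either member's barrier starts from the separated molecules.

The barriers in the gas phase are 23.6 kcal/mol for the methoxymethyl member and 24.8 kcal/mol for the cyclopropyl member: the two lie 1.2 kcal/mol apart, and the methoxymethyl member has the lower barrier.

In a conductor-like polarizable continuum model of acetonitrile one finds a barrier of 23.8 kcal/mol for the methoxymethyl member and of 24.9 kcal/mol for the cyclopropyl member, a gap of 1.1 kcal/mol with the methoxymethyl member as the lower.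

The methoxymethyl member's barrier moves by +0.2 kcal/mol from the gas phase to the conductor-like model of acetonitrile, the cyclopropyl member's by +0.1 kcal/mol; taken as the cyclopropyl member's barrier less the methoxymethyl member's, the gap is +1.2 kcal/mol in the gas phase and +1.1 kcal/mol in the conductor-like model of acetonitrile, a move of 0.1 kcal/mol.

Among 107 counted pairs that 124 reactions of the class form, the sizes of the moves have these medians: 0.4 kcal/mol for a barrier, 0.5 kcal/mol for a gap; for eight of ten gaps the move is 1.0 kcal/mol or less; 56 of the pairs have a gap that is called in the gas phase: in the conductor-like model of acetonitrile the order is kept in 54 of these, turned round in none and too close to call in 2; the count takes in this pair too.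

Turning to a further pair of the class, carry the gap over from the gas phase to the conductor-like model of acetonitrile unchanged and allow 1.0 kcal/mol, which covers eight cases of ten; a single barrier moves no further here than a gap: 0.4 kcal/mol in the median against 0.5 kcal/mol; what is counted is what the change of medium does to a pair's gap, not the error of the continuum model.

This pair's gap moves by 0.1 kcal/mol, within the allowance of 1.0 kcal/mol; the order of the two holds, with the methoxymethyl member the lower in the gas phase as in the conductor-like model of acetonitrile.

How often such an estimate holds was counted on some computed cases of the class; for further cases it may hold less often.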